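`C[N+:1](C)([O-:9])[CH2:6][C:7]#[C:8]C1CCCC1>>C[N:1](C)[O:9][C:8](C1CCCC1)=[C:7]=[CH2:6]`

`C[N+:1](C)([O-:9])[CH2:6][C:7]#[C:8]c1ccco1>>C[N:1](C)[O:9][C:8](c1ccco1)=[C:7]=[CH2:6]`

Taken from left to right as drawn, each of the two reactions is a [2,3] shift of propargylamine N-oxides to O-allenyl hydroxylamines.

Both reactions share one reacting skeleton, the chain of N1, C6, C7 and C8 with O9 on N1, and the cyclopentyl member and the 2-furyl member alter it in the same way. On the left-hand side of each stands an amine N-oxide: N1 bears a positive formal charge and two methyl groups, O9 bears a negative formal charge, and N1 is bonded to the methylene carbon C6, which is joined to the alkyne C7 and C8. On the right-hand side stands an O-allenyl hydroxylamine, with neutral N1 and O9, and with C6, C7 and C8 forming the allene. The right-hand side has the new bond C8-O9, which links the hydroxylamine oxygen to the allene, and C6-N1 is lost. C7-C6, a single bond on the left-hand side, is a double bond on the right-hand side; C8-C7, a triple bond on the left-hand side, is a double bond on the right-hand side. The one group that is changed is the cyclopentyl group of the cyclopentyl member, which is the 2-furyl group in the 2-furyl member. On each side it stands directly on C8, an atom whose bonds change: at the alkyne end on the left-hand side, and on the allene carbon that carries O9 on the right-hand side.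

What is compared throughout is the electronic reaction energy at B3LYP-D3(BJ)/def2-SVP; both reaction energies are defined alike: the difference between the reactant and the product, each at its lowest located minimum, with the left-hand side subtracted; two reaction energies within 1.0 kcal/mol of each other are too close to call; otherwise the more negative one is named as the lower; reactants and products keep their gas-phase structures, and the solvent model is applied to these in a single-point calculation.

Taken in the gas phase, the reaction energy is -19.8 kcal/mol in the cyclopentyl member's case and -18.1 kcal/mol in the 2-furyl member's; the two differ by 1.7 kcal/mol, with the cyclopentyl member the lower.

In a conductor-like polarizable continuum model of toluene the cyclopentyl member shows a reaction energy of -15.3 kcal/mol, the 2-furyl member one of -14.1 kcal/mol; the difference comes to 1.2 kcal/mol, and the lower value belongs to the cyclopentyl member.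

On paper, the 2-furyl member's reaction forwards and the cyclopentyl member's backwards add up to an exchange, whose energy is the 2-furyl member's reaction energy less the cyclopentyl member's.

The shifts from the gas phase to the conductor-like model of toluene are +4.5 kcal/mol (the cyclopentyl member) and +4.0 kcal/mol (the 2-furyl member); the difference between the two changes by 0.5 kcal/mol, from +1.7 kcal/mol to +1.2 kcal/mol.

In this class, where 46 pairs of 36 reactions are counted, 0.2 kcal/mol is the median size of a difference's change, 3.6 kcal/mol that of a reaction energy's shift; in eight pairs out of ten the change is 0.5 kcal/mol or less; for the 25 pairs that can be ranked in the gas phase, the ranking in the conductor-like model of toluene is the same in 23, reversed in none and too close to call in 2; this pair was itself counted for the class.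

Given a further pair from this class, estimate the difference in the conductor-like model of toluene by the one in the gas phase; eight times out of ten the two lie within 0.5 kcal/mol; of the 25 ranked pairs the ranking survives in 23; a difference changes by 0.2 kcal/mol in the median, a reaction energy on its own shifts by 3.6 kcal/mol: at least twice as much; the counts compare one setting with the other and give no verdict on the continuum model.

This pair: a change of 0.5 kcal/mol in the difference, within the 0.5 kcal/mol that covers eight pairs in ten; and the cyclopentyl member keeps the lower reaction energy from the gas phase to the conductor-like model of toluene.

How often such an estimate holds was counted on some computed cases of the class; for further cases it may hold less often.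

On the same geometries the more reliable ωB97M-V/def2-TZVP gives gas-phase reaction energies of -13.4 kcal/mol for the cyclopentyl member and -12.8 kcal/mol for the 2-furyl member. By those values the two reaction energies are too close to rank. In toluene, by the same solvent shifts as above, they become -8.9 kcal/mol for the cyclopentyl member and -8.8 kcal/mol for the 2-furyl member, so there the two reaction energies are too close to rank.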